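In `C=[C:7]1CC(=O)[C:3]1(O)/[CH:4]=[N:1]/O>>C=[C:7]1CC(=O)[C:3](O)=[CH:4][N:1]1O` the bond N1-C7 has to be made and the bond C3-C7 has to be broken. The starting ring has four members: C3, C7, a methylene carbon and the ketone carbon. C3 also bears a hydroxyl group and the chain of C4 and N1, whose nitrogen carries a second hydroxyl group. With N1-C7 closed and C3-C7 lost, the product ring has six members: N1, C4, C3, the ketone carbon, the methylene carbon and C7. C3-C4 rises to a double bond and N1-C4 drops to a single bond. At the saddle point the reacting atoms N1, C4, C3 and C7 form a ring of four atoms.

The saddle point and the minima on both sides were optimised at B3LYP-D3(BJ)/def2-SVP in the gas phase; the other levels are single points on those structures. How high is the barrier for this ring enlargement, and what reaction energy belongs to it? How far do those numbers differ from level to level?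

Energies are given in electronic energy at B3LYP-D3(BJ)/def2-SVP in the gas phase, unless something else is named, and a barrier is counted from the minimum at the reactant end of the path. The optimised structures give a 50.0 kcal/mol barrier in electronic energy above the minimum at the reactant end of the path at B3LYP-D3(BJ)/def2-SVP in the gas phase. The step itself carries a reaction energy in electronic energy between the minima at the two ends of the path at B3LYP-D3(BJ)/def2-SVP in the gas phase that comes to -23.9 kcal/mol.

The first single point is B3LYP/def2-SVP. The calculation there returns a 50.9 kcal/mol barrier in electronic energy above the minimum at the reactant end of the path at B3LYP/def2-SVP//B3LYP-D3(BJ)/def2-SVP in the gas phase. Beside it stands a reaction energy in electronic energy between the minima at the two ends of the path at B3LYP/def2-SVP//B3LYP-D3(BJ)/def2-SVP in the gas phase that comes to -22.9 kcal/mol. At B3LYP-D3(BJ)/def2-SVP, in electronic energy, the D3(BJ) dispersion term moves the barrier, counted from the minimum at the reactant end of the path, by 0.9 kcal/mol, which counts as about the same.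

The remaining single point is ωB97M-V/def2-TZVP. For the climb to the saddle point it returns a 58.7 kcal/mol barrier in electronic energy above the minimum at the reactant end of the path at ωB97M-V/def2-TZVP//B3LYP-D3(BJ)/def2-SVP in the gas phase. For the step as a whole it yields a reaction energy in electronic energy between the minima at the two ends of the path at ωB97M-V/def2-TZVP//B3LYP-D3(BJ)/def2-SVP in the gas phase that comes to -17.3 kcal/mol. Going from B3LYP-D3(BJ)/def2-SVP to ωB97M-V/def2-TZVP//B3LYP-D3(BJ)/def2-SVP, in electronic energy in the gas phase, raises the barrier, counted from the minimum at the reactant end of the path, by 8.6 kcal/mol.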